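What happens to the loss of sulfur dioxide from a ring when the cyclopropyl group of `O=S1(=O)CC=C[C@@H]1C1CC1` is replaced by the 4-bromophenyl group of `O=S1(=O)CC=C[C@H]1c1ccc(Br)cc1`?

Both reactions keep the same core: a five-membered ring of one sulfur and four carbons, with two oxygens on the sulfur, a methylene end and one carbon-carbon double bond. The bond changes are also the same in both, as `O=[S:5]1(=O)[CH2:8][CH:3]=[CH:7][C@@H:6]1C1CC1>>O=[S:5]=O.C1CC1/[CH:6]=[CH:7]/[CH:3]=[CH2:8]` and `O=[S:5]1(=O)[CH2:8][CH:3]=[CH:7][C@H:6]1c1ccc(Br)cc1>>O=[S:5]=O.Brc1ccc(/[CH:6]=[CH:7]/[CH:3]=[CH2:8])cc1` show. C8-S5 breaks and C6-S5 breaks. C8-C3 rises to a double bond, C7-C6 rises to a double bond, and C3-C7 drops to a single bond. The products are sulfur dioxide and a diene that carries the group on C6.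

The one change sits directly on a reacting atom: C6 is the carbon that loses its bond to S5. C8, on the other side of the sulfur, carries hydrogens in both members. Three questions are open. How high is the barrier in each member? How far has each breaking bond come at the transition state? Where does each step end?

For the energies, unless something else is named, an energy here is an electronic energy at ωB97M-V/def2-TZVP on geometries from B3LYP-D3(BJ)/def2-SVP in the gas phase, and a barrier is counted from the reactant at its lowest located minimum. In the calculation, from the 4-bromophenyl member to the cyclopropyl member the barrier in electronic energy above the reactant at its lowest located minimum at ωB97M-V/def2-TZVP//B3LYP-D3(BJ)/def2-SVP in the gas phase goes up by 1.1 kcal/mol, from 29.4 kcal/mol to 30.5 kcal/mol.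

Now the transition state of each member. By bond order is meant the Wiberg bond order in the IAO basis, at B3LYP-D3(BJ)/def2-SVP. The group stands on C6. The bond to ask about next is C6-S5, then C8-S5 on the other side of S5, and then how evenly the pair changes. On these points, the two members are about the same in the mean share of their change in bond order that the two breaking bonds have made, the share of its change in bond order that C8-S5 has made, the share of its change in bond order that C6-S5 has made and the synchronicity, all at the transition state. As for the place of the saddle point along the path, the transition state is central in both members.

The step ends with sulfur dioxide and the diene as separate molecules. Between those products and each reactant, the reaction energy in electronic energy between the separate, relaxed molecules of the two sides at ωB97M-V/def2-TZVP//B3LYP-D3(BJ)/def2-SVP in the gas phase for the 4-bromophenyl member, 13.6 kcal/mol, is lower than that for the cyclopropyl member, 15.8 kcal/mol.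

Read beside the barriers given above, the barrier in electronic energy above the reactant at its lowest located minimum at B3LYP-D3(BJ)/def2-SVP in the gas phase for the 4-bromophenyl member, 15.7 kcal/mol, is lower than that for the cyclopropyl member, 17.2 kcal/mol.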